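Put the drawn reaction in front of you and read off what sits on the reacting atoms: `C[N+:6](=[CH2:4])[N-:3]C(=O)C(F)(F)F.COC(=O)OC[C:7]#[CH:2]>>COC(=O)OC[C:7]1=[CH:2][N:3](C(=O)C(F)(F)F)[N:6](C)[CH2:4]1`. The step drawn here, read from left to right, is a 1,3-dipolar cycloaddition of an azomethine imine to an alkyne.

What sits on N3? That nitrogen carries a formal negative charge and a trifluoroacetyl group, whose carbonyl carbon is bonded directly to it. Its neighbour N6 carries the formal positive charge and a methyl group, and a double bond joins N6 to C4, a methylene end with two hydrogens. Read along N3, N6 and C4 and you have the three-atom unit of the azomethine imine.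

And the other partner? It is a terminal alkyne. C2 carries one hydrogen, and C7, at the other end of the triple bond, carries a methylene group. An oxygen atom ties that methylene group to a carbonate group, which ends in a methoxy group.

Now turn to the product side, a single molecule: `COC(=O)OC[C:7]1=[CH:2][N:3](C(=O)C(F)(F)F)[N:6](C)[CH2:4]1`. You can count its ring: five atoms, three carbons and two nitrogens, with the two nitrogens bonded to each other. Which bonds are new? C4-C7 forms between the methylene end and the substituted alkyne carbon, and N3-C2 forms between the acylated nitrogen and the alkyne carbon that bears the hydrogen. Which bonds are gone? As drawn, none breaks. C4-N6 drops to a single bond, and C7-C2, triple in the alkyne, is a double bond in the product. The product carries no formal charges.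

The geometries come from B3LYP-D3(BJ)/def2-SVP and stay the same at both levels; the comparison is of electronic energies in the gas phase; a reaction energy is the difference between the separate, relaxed molecules of the two sides. For this step the calculation gives a reaction energy of -64.3 kcal/mol at B3LYP-D3(BJ)/def2-SVP and of -61.2 kcal/mol at ωB97M-V/def2-TZVP; that is a shift of +3.1 kcal/mol. For this class (448 counted steps), the shift has its median at +1.9 kcal/mol; +0.8 kcal/mol to +3.0 kcal/mol holds eight of ten; this step, one of those counted, lies over that span. For a further step in this class, the estimate of the reaction energy at ωB97M-V/def2-TZVP is the value at B3LYP-D3(BJ)/def2-SVP plus 1.9 kcal/mol, give or take 1.1 kcal/mol, as far as that span reaches from the median; the margin tells how well the one level can stand in for the other in this class, not how accurate either is; in this class the margin exceeds half of the median shift (1.1 kcal/mol against 1.9 kcal/mol): eight of ten counted steps shift the same way, by anything from +0.8 kcal/mol to +3.0 kcal/mol, so the rule gives the direction rather than the size. For this step the rule yields -64.3 kcal/mol plus 1.9 kcal/mol, that is -62.4 kcal/mol; at ωB97M-V/def2-TZVP the calculation gives -61.2 kcal/mol, a gap of 1.2 kcal/mol, outside the margin; the rule aside, 3.1 kcal/mol separates the value at B3LYP-D3(BJ)/def2-SVP from the value at ωB97M-V/def2-TZVP.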